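`CC(=O)/[CH:2]=[CH:1]/[CH:4]=[CH:5]/C.C[N:6]=[O:7]`

Six atoms carry every change in this step: C2, C1, C4 and C5 of the dienone `C/[CH:5]=[CH:4]/[CH:1]=[CH:2]/C(C)=O`, and N6 and O7 of the nitroso compound `C[N:6]=[O:7]`. At the saddle point these reacting atoms form a ring of six, in the endo arrangement, with the acetyl carbonyl group s-cis to the C1-C2 double bond.

What do the drawn structures demand? C5-N6 forms and C2-O7 forms. C5-C4 drops to a single bond, C1-C2 drops to a single bond, and N6-O7 drops to a single bond. C4-C1 rises to a double bond. The product is `CC(=O)[C@H:2]1[CH:1]=[CH:4][C@@H:5](C)[N:6](C)[O:7]1`, in which C2 bears the acetyl group and C5 a methyl group.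

Where were the structures found? The saddle point and the minima on both sides were optimised at B3LYP-D3(BJ)/def2-SVP in the gas phase; every other level named below is a single point on those structures.

How high is the barrier at the level of the optimisation, and what does the step release? A convention comes before the energies: unless something else is named, an energy here is an electronic energy at B3LYP-D3(BJ)/def2-SVP in the gas phase, and a barrier is counted from the separated molecules. The computed climb is a 1.7 kcal/mol barrier in electronic energy above the separated molecules at B3LYP-D3(BJ)/def2-SVP in the gas phase. Across the step the calculation finds a reaction energy of -31.3 kcal/mol in electronic energy between the separate, relaxed molecules of the two sides at B3LYP-D3(BJ)/def2-SVP in the gas phase.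

What comes out with the other split-valence basis set and the dispersion term kept? The single points yield a 2.2 kcal/mol barrier in electronic energy above the separated molecules at B3LYP-D3(BJ)/6-31G(d)//B3LYP-D3(BJ)/def2-SVP in the gas phase, along with a reaction energy of -29.6 kcal/mol in electronic energy between the separate, relaxed molecules of the two sides at B3LYP-D3(BJ)/6-31G(d)//B3LYP-D3(BJ)/def2-SVP in the gas phase. As for the shift, set against B3LYP-D3(BJ)/def2-SVP, B3LYP-D3(BJ)/6-31G(d)//B3LYP-D3(BJ)/def2-SVP moves the barrier, counted from the separated molecules, by 0.5 kcal/mol, which counts as about the same, both in electronic energy in the gas phase.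

What comes out with that basis set and the dispersion term left off? Here the result is a 9.7 kcal/mol barrier in electronic energy above the separated molecules at B3LYP/6-31G(d)//B3LYP-D3(BJ)/def2-SVP in the gas phase, beside a reaction energy of -21.6 kcal/mol in electronic energy between the separate, relaxed molecules of the two sides at B3LYP/6-31G(d)//B3LYP-D3(BJ)/def2-SVP in the gas phase. Set against B3LYP-D3(BJ)/def2-SVP, B3LYP/6-31G(d)//B3LYP-D3(BJ)/def2-SVP raises the barrier, counted from the separated molecules, by 7.9 kcal/mol, both in electronic energy in the gas phase.

What does the triple-zeta basis set give? For the two sides of the step it returns a reaction energy of -23.7 kcal/mol in electronic energy between the separate, relaxed molecules of the two sides at B3LYP-D3(BJ)/def2-TZVP//B3LYP-D3(BJ)/def2-SVP in the gas phase, and for the climb a 5.9 kcal/mol barrier in electronic energy above the separated molecules at B3LYP-D3(BJ)/def2-TZVP//B3LYP-D3(BJ)/def2-SVP in the gas phase. Set against B3LYP-D3(BJ)/def2-SVP, B3LYP-D3(BJ)/def2-TZVP//B3LYP-D3(BJ)/def2-SVP raises the barrier, counted from the separated molecules, by 4.2 kcal/mol, both in electronic energy in the gas phase. Outside that comparison, ωB97M-V/def2-TZVP, which benchmarks usually find more accurate, gives this step a barrier of 10.9 kcal/mol and a reaction energy of -32.8 kcal/mol on the same geometries.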